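The bonds that have to be made and broken are those of `CO[C:6]1=[C:7](C2CCC2)[CH2:2][C:1](=O)[O:4][CH2:8]1>>CO[C:6]([C:7](C1CCC1)=[CH2:2])=[CH2:8].O=[C:1]=[O:4]`. On the left stands one molecule, `COC1=C(C2CCC2)CC(=O)OC1`, and on the right stand two, the diene `C=C(OC)C(=C)C1CCC1` and `O=C=O`. The step drawn here, read from left to right, is a retro-hetero-Diels-Alder loss of carbon dioxide from a 3,6-dihydro-2-pyranone to a diene.

Two bonds break, C2-C1 and C8-O4, and no bond forms between atoms that are unconnected in the reactant. The remaining changes all lie along bonds that are already present.

The reactant is a six-membered ring of five carbons and one oxygen. Its atoms can be followed round from the carbonyl carbon. C1 carries a doubly bonded oxygen outside the ring and is joined to the ring oxygen O4 and to the methylene carbon C2. O4 is joined to a second methylene carbon, C8, and C8 is joined to C6. C6 and C7 share the double bond of the ring, and C7 is joined to C2, which closes the ring.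

The two bonds that break therefore start from two neighbouring ring atoms: C1 is bonded to C2, and O4 is bonded to C8. At each of them one partner is a methylene carbon with two hydrogens and no other substituent.

The substituents stand on the two alkene carbons of the ring. C6 carries a methoxy group, attached through its oxygen, and C7 carries a cyclobutyl group. Neither of these carbons bears a hydrogen. The methoxy group thus sits next to C8, and the cyclobutyl group next to C2.

With C2-C1 broken, C2 keeps C7 as its one neighbour among the heavy atoms, and C2-C7 rises to a double bond. With C8-O4 broken, C8 keeps C6 in the same way, and C6-C8 rises to a double bond. C7-C6, the double bond of the ring, drops to a single bond.

O4-C1 rises to a double bond, so C1 carries two doubly bonded oxygens and departs with them as carbon dioxide. The chain C8, C6, C7, C2 remains as the diene, with a methylene at each end. The methoxy group on C6 and the cyclobutyl group on C7 pass into it unchanged as drawn.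

A bond's progress is the share made of its change in Wiberg bond order from end to end of the path; the energies, electronic, in the gas phase, at B3LYP-D3(BJ)/def2-SVP, count from the minimum at the reactant end of the path. The step has a barrier of 36.7 kcal/mol and a reaction energy of -5.7 kcal/mol. The saddle point has C2-C1 at 1.69 Å (bond order 0.70) and C8-O4 at 2.20 Å (bond order 0.29). The 409 steps of its class, computed alike, have a median of 53% for how far the two breaking bonds have come at the saddle point, and eight of ten lie between 50% and 56%; here it is 48% on the mean: this step lies under the lower end of that span. Up to a reaction energy of -0.4 kcal/mol, their median, these steps make up the half with the lower reaction energies, with saddle points at a median of 53%; the other half at 54%: within a point of each other: in this class the two halves do not part; this step is of the half with the lower reaction energies. The 87 classes computed alike, cut in three by their median reaction energies: in the most downhill third (-107.9 kcal/mol to -31.5 kcal/mol) the classes' saddle points lie at a median of 27%, in the middle third at 39%, in the third at the uphill end (-9.5 kcal/mol to +39.7 kcal/mol) at 51%; this step's class, at -0.4 kcal/mol, is of the last third; for related steps textbooks know this direction, the more downhill the earlier the saddle point, as the Hammond postulate. Of every 100 steps of this step's class 0 have the bond in C2-C1's place further along at the saddle point, 100 the one in C8-O4's place, and in 0 the two are level or no call can be made; in this step C8-O4 is the further along. In this step's class the bonds have come within 3 points of the class's median in eight of ten or more of the steps: so much to allow for on a next step of the class.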